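The aldehyde `[O:1]=[CH:9]Cc1ccco1` reacts through C9 and O1, and C9 carries a furylmethyl arm in both reactions. The diene partner is where the two reactions part. In `[CH2:7]=[CH:8][CH:2]=[CH2:4]` the end carbons C4 and C7 carry hydrogen alone, whereas in `[CH2:7]=[CH:8]/[CH:2]=[CH:4]/C(F)(F)F` C4 carries a trifluoromethyl group and C7 is a methylene end. The hydrogen member runs as `[CH2:7]=[CH:8][CH:2]=[CH2:4].c1coc(C[CH:9]=[O:1])c1>>c1coc(C[C@@H:9]2[CH2:7][CH:8]=[CH:2][CH2:4][O:1]2)c1`, and the trifluoromethyl member runs as `FC(F)(F)/[CH:4]=[CH:2]/[CH:8]=[CH2:7].c1coc(C[CH:9]=[O:1])c1>>FC(F)(F)[C@H:4]1[CH:2]=[CH:8][CH2:7][C@@H:9](Cc2ccco2)[O:1]1`. Two bonds form, C7-C9 and C4-O1, and a six-membered ring closes. As drawn, C8-C2 rises to a double bond, while C7-C8, C2-C4 and C9-O1 drop to single bonds. The one change thus sits directly on an atom that gains a bond.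

The forecaster reasoned that the addition would depend on how readily the diene gives electron density to the carbonyl carbon. It reasoned that the trifluoromethyl group would pull density out of the diene and weaken that donation. Positive character would gather at C4 next to the group, and such a centre should be strongly disfavoured. The forecaster expected the hydrogen member to have the lower barrier, and it guessed a figure for the gap.

Unless the sentence names something else, read every energy as electronic energy at ωB97M-V/def2-TZVP on geometries from B3LYP-D3(BJ)/def2-SVP in the gas phase and every barrier as measured from the separated molecules. The blind forecast that the hydrogen member would have the lower barrier holds: the barrier in electronic energy above the separated molecules at ωB97M-V/def2-TZVP//B3LYP-D3(BJ)/def2-SVP in the gas phase for the hydrogen member, 23.2 kcal/mol, is lower than that for the trifluoromethyl member, 24.5 kcal/mol. As for the size of the difference, the blind forecast of 3.0 kcal/mol for the gap by which the hydrogen member would lie below the other, both barriers taken in electronic energy above the separated molecules at ωB97M-V/def2-TZVP//B3LYP-D3(BJ)/def2-SVP in the gas phase, came out 1.7 kcal/mol too large, which counts as a hit. The calculation finds that the barrier in electronic energy above the separated molecules at ωB97M-V/def2-TZVP//B3LYP-D3(BJ)/def2-SVP in the gas phase of the trifluoromethyl member lies 1.3 kcal/mol above that of the hydrogen member.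

What do the two transition states look like? At each one the reacting atoms form a ring of six atoms, and the shape is endo. Charges are IAO charges and bond orders are Wiberg bond orders in the IAO basis, at B3LYP-D3(BJ)/def2-SVP. Along the path, the transition state is central in both members. The trifluoromethyl group stands on C4. The atom to inspect next is that carbon. At this position, the charge on C4 at the transition state of the hydrogen member, -0.13 e, is more negative than that at the transition state of the trifluoromethyl member, -0.05 e. Turning to C7-C9, C4-O1 and the remaining reacting atoms, the two members are about the same in the mean share of their change in bond order that the two forming bonds have made, the charge on C7, the charge on C9, the charge on O1 and the synchronicity, all at the transition state. At the product end of the step, the reaction energy in electronic energy between the separate, relaxed molecules of the two sides at ωB97M-V/def2-TZVP//B3LYP-D3(BJ)/def2-SVP in the gas phase for the hydrogen member, -29.4 kcal/mol, and that for the trifluoromethyl member, -30.0 kcal/mol, are about the same. The comparison closes with a second pair of barriers, where the barrier in electronic energy above the separated molecules at B3LYP-D3(BJ)/def2-SVP in the gas phase for the hydrogen member, 18.3 kcal/mol, is lower than that for the trifluoromethyl member, 19.4 kcal/mol.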